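Notes on this step, starting from the drawing: `S(C1CN2C[C@@H](C(=O)N2C=1C(=O)O)NC(=O)/C(c1csc(n1)N)=N/OC[C:1]#[CH:7])(=O)(C)=O.C1C([N:3]=[N+:4]=[N-:5])CCCC1>>c1c(nc(s1)N)/C(C(N[C@H]1CN2N(C1=O)C(=C(S(C)(=O)=O)C2)C(O)=O)=O)=N\OC[c:1]1[cH:7][n:3](C2CCCCC2)[n:4][n:5]1`.

C7 is the terminal alkyne carbon and carries only its hydrogen. C1, the inner alkyne carbon, carries a methylene group, and that methylene is bonded to the oxygen of an oxime ether. Beyond that oxygen lie the amide, the aminothiazole ring and the fused bicyclic core with its methyl sulfone and carboxylic acid. On the cyclohexyl azide, N3 is the nitrogen bonded to the cyclohexyl ring, N4 is the central nitrogen and N5 is the terminal one.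

This is a cycloaddition of an azide to a terminal alkyne that gives the 1,4-triazole.

C7-N3 forms, and C1-N5 closes the ring. In the product, N3 bears the cyclohexyl ring and is bonded to C7, which keeps its hydrogen. C1 bears the methylene group and is bonded to N5.

What is open? How long are C7-N3 and C1-N5 at the saddle, and which of the two is shorter? What has become of C7-C1, N3-N4 and N4-N5 there? What is the barrier, and where does the step end? The neural network potential OrbMol v2 yielded the energies and coordinates. The potential imitates ωB97M-V/def2-TZVPD. Geometries and energies both include a correction from a small network trained on like steps at the potential's target DFT level.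

For the two new bonds, C7-N3 at the saddle point, 2.14 Å, is longer than C1-N5, 2.07 Å. Set beside that, the product has C7-N3 at 1.34 Å at the product end of the path and C1-N5 measuring 1.36 Å at the product end of the path.

Bond orders (Wiberg) and charges are from GFN2-xTB.

What do the new bonds look like in those terms? The transition state has C7-N3 with a bond order of 0.28 at the transition state and C1-N5 with a bond order of 0.31. Now the bonds of the alkyne and the azide: the same structure shows C7-C1 with a bond order of 2.56, N3-N4 with a bond order of 1.50 and N4-N5 with a bond order of 2.03.

On to the energies, and how high the step climbs.

Gas-phase electronic energy is meant, measured from the complex of the two partners.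

For this step the computation yields an activation barrier of 24.6 kcal/mol. And where does the step end? The two sides differ by a reaction energy of -72.2 kcal/mol between the path's two minima. The barrier starts from one conformer and arrangement of the partners, and a lower one may exist.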